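`N#Cc1ccc(/[N:1]=[CH:5]/[CH:3]=[CH:4]\[CH3:8])cc1`

Nitrogen N1 carries a benzene ring with a cyano group para to it, and C8, at the far end of the chain, is a methyl carbon: `N#Cc1ccc(/[N:1]=[CH:5]/[CH:3]=[CH:4]\[CH3:8])cc1>>N#Cc1ccc([NH:1]/[CH:5]=[CH:3]\[CH:4]=[CH2:8])cc1`. The step drawn here, read from left to right, is a [1,5] sigmatropic shift of hydrogen from a methyl group, cis to the imine carbon and facing the lone pair of nitrogen, to the nitrogen of a 1-azadiene, giving a dienamine.

On the left stands an imine: N1 is double-bonded to C5, has the aryl ring as its one other partner and holds no hydrogen. C5 bears one hydrogen and is joined to C3. C3 and C4 share a carbon-carbon double bond, each with one hydrogen, and C4 bears the methyl carbon C8, whose three hydrogens include H8. On the right stands the dienamine: N1 holds the aryl ring, C5 and the former H8, and the chain runs from C5 through C3 and C4 to a methylene end at C8. The H8-N1 bond is new on the product side and the H8-C8 bond is gone: H8 passes from C8 to N1. C5-N1 drops to a single bond and C3-C5 rises to a double bond. C4-C3 drops to a single bond and C8-C4 rises to a double bond. As drawn, the aryl ring and C3 stand trans across the imine double bond, and in the product N1 and C4 stand cis on the C3-C5 double bond.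

Reaction energies are differences between the reactant and the product, each at its lowest located minimum; electronic energies in the gas phase are used throughout; the geometries come from B3LYP-D3(BJ)/def2-SVP and stay the same at both levels. This step's reaction energy is 0.4 kcal/mol at M06-2X/def2-TZVP and 2.0 kcal/mol at ωB97M-V/def2-TZVP; the shift is +1.6 kcal/mol. In this class, with 193 steps counted, shifts run from +0.6 kcal/mol to +1.5 kcal/mol in eight cases of ten, with a median of +1.1 kcal/mol; this step, one of those counted, lies over that span. With a further step of this class in hand, its reaction energy at M06-2X/def2-TZVP plus 1.1 kcal/mol stands for the one at ωB97M-V/def2-TZVP, with a margin of 0.5 kcal/mol, that span's farthest reach from its median; what the margin covers is the shift's spread among the counted steps, not the error of either level. This step by the rule: 0.4 kcal/mol plus 1.1 kcal/mol comes to 1.5 kcal/mol; the calculation at ωB97M-V/def2-TZVP has 2.0 kcal/mol; the two values lie 0.5 kcal/mol apart, inside the margin; if the 1.1 kcal/mol is left out, the gap comes to 1.6 kcal/mol; since the margin is the span's longer side, a step beyond the end nearer the median can still lie inside it.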